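Which bonds are made and broken, between which atoms, in the reaction `COC[CH:3]=[CH2:6].Fc1cc(F)cc([C:10](=[O:9])[O:2][OH:8])c1>>COC[C@H:3]1[CH2:6][O:8]1.Fc1cc(F)cc([C:10]([OH:9])=[O:2])c1`, and what barrier belongs to it?

The step drawn here, read from left to right, is an epoxidation of an alkene by a peracid (the Prilezhaev reaction).

Made are C6-O8, C3-O8 and H8-O9; broken are O8-H8 and O8-O2. Three further bonds change their order: C6-C3 drops to a single bond, C10-O9 drops to a single bond, and O2-C10 rises to a double bond.

The alkene is `COC[CH:3]=[CH2:6]`. C6 is its methylene end and bears two hydrogens. C3 is the inner alkene carbon and bears one hydrogen and a methoxymethyl group, in which a methylene carbon links C3 to an ether oxygen, and that oxygen carries a methyl group. These atoms of the methoxymethyl group have no labels, and none of their bonds changes.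

The peracid is `Fc1cc(F)cc([C:10](=[O:9])[O:2][OH:8])c1`. Its benzene ring carries two fluorine atoms, each meta to the ring carbon that bears C10. C10 holds O9 by a double bond and O2 by a single bond. The chain runs from C10 through O2 and O8 to H8. O8 is the end oxygen of that chain, with O2 and H8 as its two neighbours. In the reaction as drawn, O8 parts from both and takes C3 and C6 as its new neighbours, while H8 ends on O9.

New on the product side are a three-membered ring of C3, C6 and O8, with C3 a stereocentre drawn in one configuration and still bearing its hydrogen and the methoxymethyl group, and a carboxylic acid on the fluorinated ring, with O2 as its carbonyl oxygen and O9 as its hydroxyl oxygen.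

Both barriers count from the separated molecules, at B3LYP-D3(BJ)/def2-SVP, with geometries and harmonic frequencies of that level, as ideal gases at 298.15 K and 1 atm each; in this class two molecules meet at the saddle point. Added here are the changes in zero-point energy and thermal enthalpy and the entropy term, which is minus the temperature times the change in entropy. This reaction's barrier: 8.8 kcal/mol in electronic energy, 20.6 kcal/mol in free energy; the correction is +11.8 kcal/mol. The entropy term alone comes to +11.8 kcal/mol: at the saddle point two molecules move as one unit, and free motion has turned into vibration. 177 reactions counted for the class: a median correction of +10.8 kcal/mol, four in five between +10.2 kcal/mol and +11.8 kcal/mol; here it lies at the upper end of that range. A margin of 1.0 kcal/mol around the electronic barrier plus 10.8 kcal/mol took in at least four in five of these reactions: keep it for a further reaction. For this reaction the sum is 19.6 kcal/mol, the computed barrier 20.6 kcal/mol: a gap of 1.0 kcal/mol, inside the margin.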